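At the transition state of the step drawn below, how long are the bond that forms and the bond that breaks, and what is the barrier? The step as drawn is `c1c(Br)[c:8]([O:7][C:3]([CH:9]=[CH2:4])(C)C)[cH:11][cH:2][c:1]1-c1c(nc[nH]1)-c1cccc(C)c1>>[nH]1cnc(-c2cccc(c2)C)c1[C:1]1=[CH:2][C@@H:11]([C:8](C(Br)=C1)=[O:7])[CH2:4][CH:9]=[C:3](C)C`. The reaction is the Claisen rearrangement of an allyl aryl ether.

In the reactant, O7 joins the ring carbon C8 to C3, and C3 carries two methyl groups and C9, which is double-bonded to the terminal carbon C4. C8 has two ring neighbours: C11, which bears a hydrogen, and a carbon that bears bromine. On the other side of C11 lies C2, and next to C2 stands C1, which bears the five-membered ring with two nitrogen atoms. In the product, C4 is bonded to C11, which keeps its hydrogen, and O7 is bonded to C8 alone. So C4-C11 forms and C3-O7 breaks. The drawn structures also show that C4-C9 becomes a single bond, C9-C3 becomes double and O7-C8 rises to a double bond; in the ring, C8-C11 and C11-C2 drop to single bonds and C2-C1 becomes a double bond.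

How long are C4-C11 and C3-O7 at the saddle, and what bond orders do these bonds carry there? Here, the bond orders are Wiberg's, by GFN2-xTB. The saddle point shows lengths of 2.20 Å for C4-C11 and 2.17 Å for C3-O7 at the transition state. Beside these stand C3-O7 at 1.46 Å at the path's reactant end and C4-C11 at 1.57 Å at the product end. Its bond orders include C4-C11 with a bond order of 0.31 at the transition state and C3-O7 with a bond order of 0.23. In the chain, the calculation yields C9-C3 with a bond order of 1.40 and C4-C9 with a bond order of 1.50. At C8 it has O7-C8 with a bond order of 1.48 and C8-C11 with a bond order of 1.18. Next in the ring come C11-C2 with a bond order of 1.29 and C2-C1 with a bond order of 1.50.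

How high is this saddle point? For the energies, the measure is gas-phase electronic energy, from the path's first minimum, unless noted. Both geometries and energies are those of OrbMol v2, a neural network potential. The calculation shows a barrier of 32.6 kcal/mol. And where does the product lie? The computed answer is a reaction energy of 8.4 kcal/mol from one end of the path to the other. One initial conformer lies behind the barrier. The potential mimics ωB97M-V in def2-TZVPD. The energy of the saddle point was lowered by three tenths of a kcal/mol, to agree with DFT on similar steps.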